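Note to self on a forecast set against its calculation. The forecaster saw the drawn structures, the list of bonds that change, and the question asked. It saw no number from the calculation.

The structures first. The reactants are `[H]/N=[C:8](\C)[N+:7]([O-:2])=[CH2:3]` and `C=[CH2:1]`; the products are `[OH:2][N:7]=[CH2:3]` and `[H]/N=[C:8](\C)[CH:1]=C`. In the reactant, C8 is bonded to N7, and N7 carries the formally negative O2 and the methylene carbon C3. H1 sits on C1. Between reactant and product pictures, C8-C1 forms and O2-H1 forms, while C8-N7 breaks and C1-H1 breaks. The reacting atoms C1, H1, O2, N7 and C8 make a ring of five atoms at the transition state.

Now the forecast. The forecaster reasoned that a vinylic bond from carbon to hydrogen should be strong and hardly acidic. It thought that O2 would be only a moderate base. It argued that the attack on C8 would have to happen at a trigonal carbon while the bond to N7 gives way. The forecaster judged that a five-membered ring should force a bent angle on the hydrogen transfer. The forecaster concluded that the barrier should be high, and it expected a favourable reaction energy to do nothing much against that. On the geometry, the forecaster pictured H1 in flight between C1 and O2 at the transition state. It expected both bonds to hydrogen to be stretched, with H1 somewhat nearer to carbon in relative terms. The forecaster assumed that forming and breaking would be about equally advanced, so it expected a central transition state.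

The RGD1 data set reports no path followed from this saddle point at a DFT level; it assigned the saddle point to this reaction with a trained classifier. The saddle point and the energies are the set's: electronic energies at B3LYP-D3/TZVP in the gas phase, each side as the set optimised it, each molecule on its own. Ours, at B3LYP-D3(BJ)/def2-SVP on the set's geometries, are the bond orders (Wiberg, IAO basis) and the IAO charges.

Geometry of the hydrogen transfer comes up front. The optimised saddle point has C1-H1 at 1.45 Å at the transition state. On that distance, the forecast of 1.30 Å for C1-H1 is 0.15 Å shorter than the calculated value and counts as a hit. The other side of the hydrogen is the oxygen, and the structure shows O2-H1 at 1.16 Å. The forecast of 1.35 Å for O2-H1 is 0.19 Å longer than the calculated value. The guess that H1 would be relatively nearer to carbon does not hold: it lies nearer to oxygen. The two heavy-atom bonds come out with C8-C1 at 1.95 Å and C8-N7 at 1.58 Å.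

Next the bond orders at the same picture. The analysis finds a bond order of 0.35 for C1-H1 and a bond order of 0.49 for O2-H1. For the carbon skeleton there is a bond order of 0.49 for C8-C1, and next to it a bond order of 0.74 for C8-N7. The bond to the methylene carbon also responds, with a bond order of 1.76 for C3-N7.

How far has each bond come? For the bonds to hydrogen: C1-H1 has made 64% of its change in bond order, and O2-H1 has made 58% of its change in bond order. For the bonds at C8: C8-C1 has made 47% of its change in bond order, and C8-N7 has made 17% of its change in bond order. One bond stands apart: C8-C1 is further along than C8-N7 at the transition state. Over all of them, the four forming and breaking bonds have made 46% of their change in bond order on average at the transition state, and the same analysis yields a synchronicity of 0.79 at the transition state. As to the look of the saddle point, the blind forecast that the transition state would be central holds: this is a central transition state.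

Energies to finish. The two sides differ by a reaction energy of -13.3 kcal/mol. The back reaction faces a reverse barrier of 65.1 kcal/mol above the separate products. In the forward direction the calculation gives a 51.7 kcal/mol barrier above the separate reactants. The blind forecast of 55.0 kcal/mol for the barrier lies 3.3 kcal/mol over the calculated value.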